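What the forecaster could see: the structures, the bonds that change, the level, the medium and the question. What it could not see: any number from the calculation. The step as drawn is `C[C@:2](Oc1ccccc1)([N@@H+:6]1CC[C@H]2C[C@@H]1CN2c1ccc(Cl)nc1)[O-:1].c1c[nH:9][c:4](=[O:5])cc1>>c1(ccc(cn1)N1C[C@H]2C[C@@H]1CC[N:6]2[C@:2](Oc1ccccc1)([OH:1])C)Cl.[OH:5][c:4]1[n:9]cccc1`.

What happens here is a proton relay by way of 2-pyridone which converts a zwitterionic tetrahedral adduct into the neutral one.

In the substrate, C2 bears a methyl group, a phenoxy group, O1 and N6. O1 carries the negative charge, N6 carries the positive charge, and H6 sits on N6. In the pyridone, H9 sits on N9, and O5 is the carbonyl oxygen on C4. Two bonds break, N6-H6 and N9-H9, and two form, O1-H9 and H6-O5.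

The forecaster reasoned that the charge-separated adduct should be poorly stabilised. It thought that neutralising the adduct should be strongly downhill. It argued that the alkoxide should be far more basic than the pyridone nitrogen is acidic. It also reasoned that the ammonium should be unusually acidic because its carbon bears two oxygens. Both transfers should therefore be favourable. The forecaster assumed that the two molecules should be well pre-organised. It reasoned that the remaining cost should come mainly from compressing the ring formed by the partners. It expected free-energy corrections to change that cost little. The forecaster concluded with one figure for the barrier. It inferred from the strong exergonicity that the transfer of H6 should have an early character. The N6-H6 bond should then be stretched only moderately, and the forming H6-O5 bond should remain long.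

Now the calculation. The energies and geometries were obtained with OrbMol v2, which is a neural network potential. For the energies, the scale is gas-phase free energy (low modes after Grimme, at 298 K and 1 atm), from the reactant-side minimum, unless noted; at the reactant end the molecules form a single complex.

The step itself comes with a -2.2 kcal/mol reaction energy between the path's two minima, with the products still together as one complex. At this level, and between these minima, the step is less downhill than the forecaster expected. For the height, the calculation finds a barrier of 1.5 kcal/mol. The blind guess of 3.0 kcal/mol for the barrier was 1.5 kcal/mol too high. One initial conformer lies behind the barrier.

Next, the transfer of H9. The reactant has N9-H9 at 1.05 Å at the path's reactant end, and the transition state has N9-H9 of length 1.34 Å in the transition structure. At the other bond to H9, the product has O1-H9 of length 0.99 Å at the product end of the path, and the transition state has O1-H9 of length 1.16 Å at the saddle.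

Now the bond orders. Bond orders are Wiberg values, from GFN2-xTB. The saddle point shows O1-H9 with a bond order of 0.50 at the saddle and N9-H9 with a bond order of 0.36. For the frame around the two transfers, the transition state shows C2-O1 with a bond order of 1.15, N6-C2 with a bond order of 0.80 and O5-C4 with a bond order of 1.38. Around H6, the transition state shows N6-H6 with a bond order of 0.70 and H6-O5 with a bond order of 0.18.

Then the lengths around H6. The reactant has N6-H6 at 1.04 Å in the path's first minimum, and the transition state has an N6-H6 distance of 1.10 Å at the transition state. The guess of 1.15 Å for N6-H6 was 0.05 Å too long. On the oxygen side, the product has an H6-O5 distance of 1.00 Å at the product end of the path, and the transition state has H6-O5 of length 1.50 Å at the saddle. The guess of 1.42 Å for H6-O5 lay 0.08 Å too short. The potential approximates ωB97M-V with def2-TZVPD. To match DFT on similar steps, the energy of the saddle point was lowered by three tenths of a kcal/mol.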